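Bonds to make and break in `C=[C:6](C)[C@H:2](C)[C:4](=[O:1])[NH:7]N>>C[CH:2]=[C:4]=[O:1].C=[C:6](C)[NH:7]N`: N7-C6 on the making side, C2-C6 and N7-C4 on the breaking side. A class here gathers steps in which the same bonds change; in this step a carbon-nitrogen bond forms, a carbon-carbon bond breaks, a carbon-nitrogen bond breaks and a carbon-carbon single bond becomes a double bond; its fellow members are steps that start from one molecule, from two public data sets, recomputed here. The class takes in which changing bonds share an atom and leaves out all else in a structure; in size the members go up to 10 non-hydrogen atoms.

The reactant is a hydrazide, one molecule with a single stereocentre at C2. C2 carries a hydrogen, a methyl group, the alkene carbon C6 and the carbonyl carbon C4. C6 is the inner carbon of a terminal alkene and also bears a methyl group. C4 bears O1 as its carbonyl oxygen and N7 as the amide nitrogen. N7 has one hydrogen and a terminal amino group. The reactant has no bond between C6 and N7, which stand at the two ends of the chain C6, C2, C4, N7. At the saddle point four of the five labelled atoms form a ring, and the other one lies outside it. The step splits the molecule in two. C2-C4 rises to a double bond in methylketene, where C2 bears a hydrogen and a methyl group and C4 is doubly bonded to both C2 and O1. The other product is a hydrazine: the new bond N7-C6 puts an isopropenyl group on N7, beside its hydrogen and the amino group.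

Counted from the minimum at the reactant end of the path: electronic energies, gas phase, geometries from B3LYP-D3(BJ)/def2-SVP throughout. Between B3LYP/def2-SVP and B3LYP-D3(BJ)/def2-SVP this step's barrier moves by -0.6 kcal/mol: from 88.2 kcal/mol to 87.6 kcal/mol. The class's own record, 419 steps computed alike: a median move of -0.5 kcal/mol, eight of ten from -1.5 kcal/mol to +0.1 kcal/mol: this step lies inside that span. The class's median move is small, -0.5 kcal/mol, so it is the allowance that counts; what carries over to a next step computed alike is the barrier at B3LYP/def2-SVP plus the class's median, with an allowance of 1.0 kcal/mol, as an estimate of the barrier at B3LYP-D3(BJ)/def2-SVP: of the steps counted, eight of ten or more bear that out. Taken as it is, this step's barrier at B3LYP/def2-SVP misses the one at B3LYP-D3(BJ)/def2-SVP by 0.6 kcal/mol; adding the median gives 87.7 kcal/mol and leaves 0.1 kcal/mol: within the allowance. This step is itself among the 419 steps counted.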